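Start with what the drawing settles, the groups on and beside the reacting atoms: `C[Si](C)(C)[c:9]1c(=O)o[cH:7][cH:3][cH:2]1.FC(F)[C:4]#[CH:8]>>C[Si](C)(C)[C@:9]12C(=O)O[C@H:7]([CH:3]=[CH:2]1)[C:4](C(F)F)=[CH:8]2`. C9 carries the trimethylsilyl group and is bonded to the carbonyl carbon of the ring. C7 carries a hydrogen and is bonded to the ring oxygen. On the alkyne, C4 carries the difluoromethyl group and C8 a hydrogen. The new bonds are C9-C8 and C7-C4. In the ring, C2-C3 rises to a double bond, while C9-C2 and C3-C7 each drop to a single bond; in the alkyne, C4-C8 drops from a triple to a double bond.

The step drawn here, read from left to right, is a Diels-Alder reaction of a 2-pyrone with an alkyne.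

The drawing stops there, and the energy stays open. How high is the barrier, counted from where, and how far does the number move with the level of theory?

A convention has to be fixed before any answer: what follows is electronic energy at ωB97M-V/def2-TZVP on geometries from B3LYP-D3(BJ)/def2-SVP in the gas phase wherever nothing else is named, with each barrier counted from the separated molecules. For this saddle point the calculation arrives at a barrier in electronic energy above the separated molecules at ωB97M-V/def2-TZVP//B3LYP-D3(BJ)/def2-SVP in the gas phase that comes to 20.3 kcal/mol.

What happens when the count begins elsewhere? The two partners also form a complex at the reactant end of the path, and from that minimum the calculation has a barrier in electronic energy above the complex of the two partners at ωB97M-V/def2-TZVP//B3LYP-D3(BJ)/def2-SVP in the gas phase that comes to 27.1 kcal/mol. How far apart do the two zeros lie at the level of the geometries? Counted from the complex of the two partners the barrier in electronic energy at B3LYP-D3(BJ)/def2-SVP in the gas phase is 10.1 kcal/mol higher than counted from the separated molecules. Keep basis-set superposition in mind: with a double-zeta basis, partners that sit close use each other's basis functions, so the complex and the saddle point both come out a few kcal/mol too low relative to the separated molecules.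

Next comes the method. What does each level make of the same structures? On the geometries optimised at B3LYP-D3(BJ)/def2-SVP, the saddle point's and those of the minima on both sides, the barrier in electronic energy above the separated molecules in the gas phase comes to 15.6 kcal/mol at B3LYP-D3(BJ)/def2-SVP, 18.7 kcal/mol at M06-2X/6-311+G(d,p), 21.6 kcal/mol at ωB97X-D/6-311+G(d,p), 19.6 kcal/mol at ωB97X-D/def2-SVP and 20.3 kcal/mol at ωB97M-V/def2-TZVP. Each of these can be set against the level that supplied the geometries. Going from B3LYP-D3(BJ)/def2-SVP to M06-2X/6-311+G(d,p)//B3LYP-D3(BJ)/def2-SVP, in electronic energy in the gas phase, raises the barrier, counted from the separated molecules, by 3.1 kcal/mol. Likewise, going from B3LYP-D3(BJ)/def2-SVP to ωB97X-D/6-311+G(d,p)//B3LYP-D3(BJ)/def2-SVP, in electronic energy in the gas phase, raises the barrier, counted from the separated molecules, by 6.0 kcal/mol. In the third comparison, going from B3LYP-D3(BJ)/def2-SVP to ωB97X-D/def2-SVP//B3LYP-D3(BJ)/def2-SVP, in electronic energy in the gas phase, raises the barrier, counted from the separated molecules, by 4.0 kcal/mol.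

What does a surrounding continuum do to the barrier? Going from the gas phase to a conductor-like polarizable continuum model of acetonitrile at B3LYP-D3(BJ)/def2-SVP, in electronic energy, raises the barrier, counted from the separated molecules, by 1.4 kcal/mol. With the second model of that solvent, going from the gas phase to the SMD (solvation model based on density) continuum model of acetonitrile at B3LYP-D3(BJ)/def2-SVP, in electronic energy, moves the barrier, counted from the separated molecules, by 0.6 kcal/mol, which counts as about the same. For the other solvent, going from the gas phase to a conductor-like polarizable continuum model of toluene at B3LYP-D3(BJ)/def2-SVP, in electronic energy, moves the barrier, counted from the separated molecules, by 0.8 kcal/mol, which counts as about the same. In its second model, going from the gas phase to the SMD (solvation model based on density) continuum model of toluene at B3LYP-D3(BJ)/def2-SVP, in electronic energy, moves the barrier, counted from the separated molecules, by 0.4 kcal/mol, which counts as about the same.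

Where does the step lead? The step has a reaction energy in electronic energy between the minima at the two ends of the path at B3LYP-D3(BJ)/def2-SVP in the gas phase that comes to -29.4 kcal/mol. It also has a reaction energy in electronic energy between the minima at the two ends of the path at ωB97M-V/def2-TZVP//B3LYP-D3(BJ)/def2-SVP in the gas phase that comes to -34.4 kcal/mol.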